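How high is the barrier for this ring to leave its chair? We turn to the drawing: `c12c(c(C)cc(o2)=O)ccc(NC(=O)C[NH:3][CH:9]2[CH2:5][CH2:2][N:7]([CH2:6][CH2:4]2)[C:8](=[O:1])OC(C)(C)C)c1`. The step is a piperidine ring passing out of its chair. We trace the moving part as C5-C2-N7-C6-C4-C9, with N7 bearing the tert-butyl carbamate through C8 and C9 bearing N3, which leads through a glycinamide arm to the coumarin. A neural network potential named OrbMol v2 yielded energies and structures. N3 on C9 is equatorial in the starting chair. The two minima are a chair and a twist-boat.

The forecaster began at N7, held nearly flat by delocalisation of its lone pair into the carbonyl on C8, and reasoned that the ring ought to pucker somewhat more easily than a plain cyclohexane, as torsions about the ring bonds at N7 cost less to distort than those about carbon-carbon bonds. The carbamate had to stay coplanar with N7, which led the forecaster to expect only a modest change in its strain with C2 and C6, while the tert-butyl end lay too far away to matter. N3 began unstrained and, in the forecaster's view, could take a pseudo-equatorial place in the twist-boat at a small gauche cost against C4 and C5. The arm and coumarin might fold, and an amine or amide hydrogen might touch O1, but the poor geometry across the ring promised only slight help. On those grounds the forecaster trimmed the values of cyclohexane a little for both the barrier and the twist-boat.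

Values are gas-phase electronic energy, counted from the starting minimum. We find a climb of 7.4 kcal/mol to the saddle point. The barrier is that of one starting conformer. The guess of 9.8 kcal/mol for the barrier ended up 2.4 kcal/mol too high. The second minimum sits 5.1 kcal/mol above the first. For end minus start the forecast came to 4.9 kcal/mol, 0.2 kcal/mol too low. The profile also gives 2.3 kcal/mol for the reverse step. We then check the geometry. The ring's puckering amplitude is 0.56 Å in the chair, 0.61 Å in the transition state and 0.75 Å in the twist-boat. The total of the bond angles around N7 moves from about 360° through 360° at the transition state to about 360°, and the departure from flat about N7-C8 is about 0° in the transition structure. The opposite chair lies beyond this step and was left out. We add one note on the energies. The potential approximates ωB97M-V in def2-TZVPD.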